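`C1CC1[N+:4](=[CH2:9])[O-:5].FC(F)[C:2]#[CH:8]>>FC(F)[C:2]1=[CH:8][O:5][N:4](C2CC2)[CH2:9]1`

`C1CC1[N+:4](=[CH2:9])[O-:5].N#CC[C:2]#[CH:8]>>N#CC[C:2]1=[CH:8][O:5][N:4](C2CC2)[CH2:9]1`

The two reactions drawn here belong to one class: read from left to right, each is a 1,3-dipolar cycloaddition of a nitrone to an alkyne.

The difluoromethyl member and the cyanomethyl member share one nitrone: N4 carries a cyclopropyl group, a double bond to the methylene carbon C9, and the oxygen O5; N4 bears a formal positive charge and O5 a formal negative one. The second reactant in each case is a terminal alkyne, with a triple bond between C2 and C8, a hydrogen on C8 and one substituent on C2. The same two bonds form in both reactions: C9-C2 joins the methylene end of the nitrone to the substituted alkyne carbon, and O5-C8 joins the oxygen to the alkyne carbon that carries hydrogen. No bond breaks. N4-C9 drops to a single bond, and C2-C8 drops to a double bond. The one change between the members is the substituent on C2: a difluoromethyl group in the difluoromethyl member, a cyanomethyl group in the cyanomethyl member. It sits directly on a reacting atom, C2, which gains the new bond to C9. Each product is a five-membered ring of C2, C8, O5, N4 and C9, with a C2-C8 double bond, the cyclopropyl group on N4 and the varied group on C2.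

Either member's barrier starts from the separated molecules; gaps of 1.0 kcal/mol or less are left uncalled; every barrier below is an electronic energy in the gas phase; both levels use one set of geometries, optimised at B3LYP-D3(BJ)/def2-SVP. At B3LYP-D3(BJ)/def2-SVP, the difluoromethyl member has a barrier of 5.1 kcal/mol and the cyanomethyl member one of 7.5 kcal/mol: the difluoromethyl member has the lower barrier, by 2.4 kcal/mol. At ωB97M-V/def2-TZVP one finds a barrier of 9.7 kcal/mol for the difluoromethyl member and of 12.3 kcal/mol for the cyanomethyl member: the two lie 2.6 kcal/mol apart, and the difluoromethyl member has the lower barrier. With the change of level the difluoromethyl member's barrier moves by +4.6 kcal/mol and the cyanomethyl member's by +4.8 kcal/mol; with its sign, as the cyanomethyl member's barrier less the difluoromethyl member's, the gap reads +2.4 kcal/mol and then +2.6 kcal/mol: a move of 0.2 kcal/mol. Among 258 counted pairs that 264 reactions of the class form, a barrier's move has a median size of 4.9 kcal/mol, a gap's move one of 0.5 kcal/mol, and eight of ten gaps move by no more than 1.0 kcal/mol; of the 180 pairs whose gap is called at B3LYP-D3(BJ)/def2-SVP, the order at ωB97M-V/def2-TZVP is the same in 148, the reverse in 1 and too close to call in 31; the count takes in this pair too. Where a further pair of the class comes in, take the gap at B3LYP-D3(BJ)/def2-SVP as the estimate of the gap at ωB97M-V/def2-TZVP, usually to within 1.0 kcal/mol; the barriers themselves move at least twice as far: 4.9 kcal/mol in the median against 0.5 kcal/mol; none of these numbers says how accurate either level is. With 0.2 kcal/mol, the move of this pair's gap lies within the allowance of 1.0 kcal/mol; the pair's order holds: the difluoromethyl member has the lower barrier at B3LYP-D3(BJ)/def2-SVP and at ωB97M-V/def2-TZVP.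

How often such an estimate holds was counted on some computed cases of the class; for further cases it may hold less often.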